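Let us start with what is drawn, `ClC(Cl)(Cl)[C:9]([O:2][C@H:5](c1ccccc1)[CH:3]=[CH2:4])=[NH:8]`. C9 carries the trichloromethyl group, is double-bonded to N8, which holds one hydrogen, and is single-bonded to O2. O2 is bonded to C5, and C5 bears the phenyl group and the vinyl group, with C3 attached to C5 and C4 at the terminal end. Now the other side of the board, `ClC(Cl)(Cl)[C:9](=[O:2])[NH:8][CH2:4]/[CH:3]=[CH:5]\c1ccccc1`. Reading across, N8-C4 forms and O2-C5 breaks. C9-O2 rises to a double bond, and so does C5-C3. N8-C9 drops to a single bond, and so does C3-C4.

The saddle point of this step and the minima on both sides are optimised at B3LYP-D3(BJ)/def2-SVP. At the saddle point, the reacting atoms N8, C9, O2, C5, C3 and C4 form a ring of six atoms, a chair. Every other level we bring in is a single point on those same structures. So what do we want to know? How far does each of those levels shift the barrier from the value at the geometry's own level? How high is the barrier at each level? And what is the reaction energy at each?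

For the board, what follows is electronic energy at B3LYP-D3(BJ)/def2-SVP in the gas phase wherever nothing else is named, with each barrier counted from the reactant at its lowest located minimum.

We write down the shifts before the barriers. Take the first of the other levels: set against B3LYP-D3(BJ)/def2-SVP, M06-2X/6-31G(d)//B3LYP-D3(BJ)/def2-SVP raises the barrier, counted from the reactant at its lowest located minimum, by 8.3 kcal/mol, both in electronic energy in the gas phase. Next on our column, set against B3LYP-D3(BJ)/def2-SVP, PBE0-D3(BJ)/def2-SVP//B3LYP-D3(BJ)/def2-SVP raises the barrier, counted from the reactant at its lowest located minimum, by 4.6 kcal/mol, both in electronic energy in the gas phase. Then we write, set against B3LYP-D3(BJ)/def2-SVP, ωB97M-V/def2-TZVP//B3LYP-D3(BJ)/def2-SVP raises the barrier, counted from the reactant at its lowest located minimum, by 7.4 kcal/mol, both in electronic energy in the gas phase. At the foot of the column, set against B3LYP-D3(BJ)/def2-SVP, ωB97X-D/6-311+G(d,p)//B3LYP-D3(BJ)/def2-SVP raises the barrier, counted from the reactant at its lowest located minimum, by 5.7 kcal/mol, both in electronic energy in the gas phase.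

Now for the heights themselves, in the same order. Keeping the structures of the saddle point and of the minima on both sides as B3LYP-D3(BJ)/def2-SVP gave them, the barrier in electronic energy above the reactant at its lowest located minimum in the gas phase is 28.4 kcal/mol at B3LYP-D3(BJ)/def2-SVP, 27.4 kcal/mol at B3LYP-D3(BJ)/def2-TZVP, 36.7 kcal/mol at M06-2X/6-31G(d), 33.1 kcal/mol at PBE0-D3(BJ)/def2-SVP, 35.8 kcal/mol at ωB97M-V/def2-TZVP and 34.2 kcal/mol at ωB97X-D/6-311+G(d,p).

That leaves the two ends of the step, taken in the same order of levels. We begin from the geometry's own level, with a -23.1 kcal/mol reaction energy in electronic energy between the separate, relaxed molecules of the two sides at B3LYP-D3(BJ)/def2-SVP in the gas phase, and beside it we write a -21.1 kcal/mol reaction energy in electronic energy between the separate, relaxed molecules of the two sides at B3LYP-D3(BJ)/def2-TZVP//B3LYP-D3(BJ)/def2-SVP in the gas phase. The next pair on the board is a -19.6 kcal/mol reaction energy in electronic energy between the separate, relaxed molecules of the two sides at M06-2X/6-31G(d)//B3LYP-D3(BJ)/def2-SVP in the gas phase and a -23.8 kcal/mol reaction energy in electronic energy between the separate, relaxed molecules of the two sides at PBE0-D3(BJ)/def2-SVP//B3LYP-D3(BJ)/def2-SVP in the gas phase. Closing the column are a -18.6 kcal/mol reaction energy in electronic energy between the separate, relaxed molecules of the two sides at ωB97M-V/def2-TZVP//B3LYP-D3(BJ)/def2-SVP in the gas phase and a -22.0 kcal/mol reaction energy in electronic energy between the separate, relaxed molecules of the two sides at ωB97X-D/6-311+G(d,p)//B3LYP-D3(BJ)/def2-SVP in the gas phase.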